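The bonds to make and break can be named by atom label straight from the drawing: `C[N+:5](=[CH2:2])[CH2-:8].C[C:4]#[CH:7]>>C[N:5]1[CH2:2][CH:7]=[C:4](C)[CH2:8]1`. The step drawn here, read from left to right, is a 1,3-dipolar cycloaddition of an azomethine ylide to an alkyne. Two bonds form, C2-C7 and C8-C4, and each joins a carbon of the ylide to a carbon of the alkyne. No bond breaks outright; C2-N5 drops to a single bond and C7-C4 drops to a double bond. The ylide is a chain of three heavy atoms, C2, N5 and C8. N5 carries a methyl group and the formal positive charge. C2 is a methylene end joined to N5 by a double bond, and C8 is a methylene end with the formal negative charge, joined to N5 by a single bond. The alkyne is propyne: C4 carries a methyl group, C7 carries a hydrogen, and a triple bond joins them. The product is one neutral molecule, a five-membered ring of N5, C2, C7, C4 and C8. Only the level of the energy changes: the geometries are those of B3LYP-D3(BJ)/def2-SVP; a reaction energy is the difference between the separate, relaxed molecules of the two sides; the energies are electronic, in the gas phase. This step's reaction energy reads -84.8 kcal/mol at B3LYP-D3(BJ)/def2-SVP and -77.2 kcal/mol at B3LYP-D3(BJ)/def2-TZVP: a shift of +7.6 kcal/mol. Among the 482 steps counted for this class, the shift has its median at +7.2 kcal/mol; +5.8 kcal/mol to +8.2 kcal/mol holds eight of ten; this step, one of those counted, lies inside that span. For a further step of this class, its reaction energy at B3LYP-D3(BJ)/def2-SVP plus 7.2 kcal/mol stands for the one at B3LYP-D3(BJ)/def2-TZVP; the margin is 1.4 kcal/mol, as far as that span reaches from the median; such a margin covers the move from one level to the other and says nothing of the error left at the second. Applied to this step, the rule turns -84.8 kcal/mol into -77.6 kcal/mol (plus 7.2 kcal/mol), where B3LYP-D3(BJ)/def2-TZVP gives -77.2 kcal/mol, 0.4 kcal/mol away, inside the margin.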